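The forecaster could see the drawn structures, the list of bonds that change, and the question asked; it could see no energy, no length and no bond order from the calculation. The step reads `C=[C:6](C)[CH:3](C)[CH2:8][CH:9]=O>>C[CH:3]=[CH2:8].C=[C:6](C)[CH:9]=O`. The reactant `C=[C:6](C)[CH:3](C)[CH2:8][CH:9]=O` is an open chain in which C6 carries a methyl group and a terminal methylene group. C6 is bonded to C3, C3 is bonded to C8, and C8 is bonded to the aldehyde carbon C9. On the product side stand two molecules, `C[CH:3]=[CH2:8]` and `C=[C:6](C)[CH:9]=O`. Between the two drawings C3-C6 breaks, C8-C9 breaks, and C6-C9 forms. C3-C8, drawn as a single bond on the one side, rises to a double bond on the other. The methylene group on C6 and the carbonyl group on C9 are drawn double on both sides. The four labelled carbons C3, C6, C8 and C9 are the atoms that make up the ring of four atoms at the saddle point.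

From these drawings the forecaster reasoned that a four-centre exchange of carbon-carbon bonds would have no special source of stabilisation to draw on. It reasoned that both breaking bonds and the forming bond would have to be partly stretched in one geometry, and that radical character should build up on C3 and C8. The forecaster judged that the methyl groups on C3 and C6 would help only slightly. It thought that the carbonyl group on C9 could take up some electron density from C6, again as a small effect. The barrier was therefore expected to lie above that of an ordinary pericyclic step. The forecaster assumed that the products would lie near or somewhat above the reactant, so it expected a late transition state. A late geometry should, to the forecaster, show C3-C6 stretched beyond a normal single bond. The forecaster pictured the new C6-C9 contact as substantially developed, though it expected this distance also to be longer than a normal single bond.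

The RGD1 data set gives the saddle point and the energies: electronic energies at B3LYP-D3/TZVP in the gas phase, each side as the set optimised it, each molecule on its own. Ours, on the set's geometries, are the bond orders (Wiberg, IAO basis) and the IAO charges, at B3LYP-D3(BJ)/def2-SVP. The set assigned the saddle point to this reaction with a trained classifier, and it reports no path followed from it at a DFT level.

The geometry of the four-membered ring comes before the energies. For the forming bond, the optimised saddle point has C6-C9 measuring 1.72 Å at the transition state. On this distance, the forecast of 2.10 Å for C6-C9 came out 0.38 Å too long. The bond between C3 and C6 is next, and the same structure shows C3-C6 measuring 2.11 Å. The forecast of 2.20 Å for C3-C6 came out 0.09 Å too long, which counts as a hit. The second breaking bond appears as C8-C9 measuring 1.65 Å, and C3-C6 at the transition state, 2.11 Å, is longer than C8-C9, 1.65 Å.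

Bond orders describe the same picture in another unit. The Wiberg analysis assigns C6-C9 with a bond order of 0.69 at the transition state, C3-C6 with a bond order of 0.34 and C8-C9 with a bond order of 0.76. The fourth bond of the ring appears as C3-C8 with a bond order of 1.13. Expressed as shares, C6-C9 has made 66% of its change in bond order, and C3-C6 has made 66% of its change in bond order. For the remaining bond, C8-C9 has made 23% of its change in bond order. The unevenness among the bonds is expressed by a synchronicity of 0.73 at the transition state. Averaged, the three forming and breaking bonds have made 52% of their change in bond order on average at the transition state. As to where the saddle point lies between the two sides, the blind forecast that the transition state would be late does not hold: the saddle point is central.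

The energies close the account. The fragmentation carries a 16.5 kcal/mol reaction energy. The back reaction, in which the two product molecules combine, faces a 64.3 kcal/mol reverse barrier above the separate products. In the forward direction the data set has an 80.8 kcal/mol barrier above the reactant. Regarding this height, the blind forecast of 68.0 kcal/mol for the barrier came out 12.8 kcal/mol too low.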